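What sits on the reacting atoms? In `C[C:4](=O)[NH2:6]` the carbonyl carbon C4 carries a methyl group and the amino nitrogen N6. In `N[CH:7]=O` the carbonyl carbon C7 carries an amino group and the hydrogen H7. Both reacting carbons hold a doubly bonded oxygen. No drawn atom carries a formal charge.

The whole change as drawn: `C[C:4](=O)[NH2:6].N[CH:7]=O>>C[C:4](=O)[C:7](N)=O.[NH3:6]`. I read the right side next. In `C[C:4](=O)[C:7](N)=O` C4 and C7 are joined, and each still has its oxygen. C7 keeps its amino group. C4 keeps its methyl group. In `[NH3:6]` N6 has picked up H7. That fixes the bonds. C4-C7 forms. N6-H7 forms. C7-H7 breaks. C4-N6 breaks. Two bonds form and two break. I trace the loop: C4 to C7, C7 to H7, H7 to N6, N6 back to C4. The reacting atoms form a ring of four atoms at the transition state.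

What would one anticipate from this alone? From the structures one would expect a costly step. The forecaster reasoned that orbitals would overlap poorly in a square arrangement. It reasoned that two strong bonds would have to be largely broken before the new ones paid back. The forecaster thought that C7 would be electrophilic, and that it could attack C4 only after losing H7. The forecaster concluded that C7-H7 would change ahead of C4-C7. The forecaster expected the overall change to be uphill, since amide stabilisation would be lost. The transition state should then be late, with the new bonds largely made. The hydrogen transfer and the carbon-carbon closure should be distinct events, and the path should then run in two stages.

Now I walk the path from the reactant end. Energies are given in electronic energy at B3LYP-D3(BJ)/def2-SVP in the gas phase, unless something else is named, and a barrier is counted from the complex of the two partners. Charges are IAO charges and bond orders are Wiberg bond orders in the IAO basis.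

Where does the saddle point lie? The transition state comes at 32% of the stretch of the path in which the bonds change. I stop there and read the ring. The four bonds of the ring: at 32% of the stretch of the path in which the bonds change the electronic energy at B3LYP-D3(BJ)/def2-SVP in the gas phase is 76.0 kcal/mol above the complex of the two partners, with C4-C7 at 2.22 Å (bond order 0.26), N6-H7 at 1.18 Å (0.53), C7-H7 at 1.56 Å (0.27), C4-N6 at 1.59 Å (0.76).

How high is that point? The calculation gives a barrier in electronic energy above the complex of the two partners at B3LYP-D3(BJ)/def2-SVP in the gas phase that comes to 76.0 kcal/mol. Beside it stands a barrier in electronic energy above the complex of the two partners at ωB97M-V/def2-TZVP//B3LYP-D3(BJ)/def2-SVP in the gas phase that comes to 77.7 kcal/mol. On the height of the climb, the blind forecast of 65.0 kcal/mol for the barrier in electronic energy above the complex of the two partners at B3LYP-D3(BJ)/def2-SVP in the gas phase was 11.0 kcal/mol too low.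

I settle the place of the saddle point next. The blind forecast that the transition state would be late does not hold: judged by how far the bond changes have come, the transition state is central.

Now the form of the whole path. The forecast that the path would run in two stages does not hold: the path runs in one stage.

I take the bonds in pairs, by the atom they share. C4 comes up with two of them, so I start there. C4-C7 is half changed at 41% of the stretch of the path in which the bonds change, and C4-N6 is half changed at 45% of that stretch. Do these two bonds change together or one after the other? Along the path C4-C7 and C4-N6 change together.

The hydrogen H7 has its own pair: C7-H7 and N6-H7. C7-H7 is half changed at 28% of the stretch of the path in which the bonds change, and N6-H7 is half changed at 31% of that stretch.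

C7 also has a pair, and I compare its two bonds at the saddle point. C7-H7 is further along than C4-C7 at the transition state. As for the sequence of those two along the path, the blind forecast that C7-H7 would change before C4-C7 along the path has the numbers leaning in its favour: they put C7-H7 ahead, though not by enough on every measure for a firm call.

I move on past the saddle point. What I want to see now is C4 with its old partner N6 and its new partner C7, and where H7 stands. Further on, at 75% of the stretch of the path in which the bonds change the electronic energy at B3LYP-D3(BJ)/def2-SVP in the gas phase is 36.3 kcal/mol above the complex of the two partners, with C4-C7 at 1.78 Å (bond order 0.74), N6-H7 at 1.02 Å (0.91), C7-H7 at 2.51 Å (0.00), C4-N6 at 1.87 Å (0.42). The point at 75% of that stretch is not the path's end: its energy stands 23.2 kcal/mol above the minimum at the product end of the path. The calculation gives a reaction energy in electronic energy between the minima at the two ends of the path at B3LYP-D3(BJ)/def2-SVP in the gas phase that comes to 13.1 kcal/mol.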